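`CCC(=O)[C:9]1=[CH:6][O:2][C:8]1(C)C>>CCC(=O)[C:9]([CH:6]=[O:2])=[C:8](C)C`

`CCC[C:9]1=[CH:6][O:2][C:8]1(C)C>>CCC[C:9]([CH:6]=[O:2])=[C:8](C)C`

The two reactions shown share their class: either one, taken from left to right as drawn, is a four-electron ring opening of a 2H-oxete.

The propanoyl member and the propyl member share the four labelled atoms C9, C6, O2 and C8, with two methyl groups on C8 and one hydrogen on C6. Each left-hand side is a four-membered ring that holds one oxygen atom and one carbon-carbon double bond. The ring runs from C9 through C6, O2 and C8 back to C9, and its double bond joins C9 and C6. Each right-hand side is an open-chain aldehyde, with C6 as the aldehyde carbon. Passing from the left-hand side to the right-hand side, O2-C8 breaks, so the ring is gone. C6-C9 drops to a single bond. O2-C6 rises to a double bond, and C9-C8 rises to a double bond. The one group changed from member to member stands on C9, an atom whose bonds change, on the left-hand side and on the right-hand side alike. In the propanoyl member it is the propanoyl group, joined to C9 through its carbonyl carbon. In the propyl member it is the propyl group, joined to C9 through a methylene end.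

Right-hand side less left-hand side, taken between the reactant and the product, each at its lowest located minimum: that is either member's reaction energy; neither kind of energy has structures of its own: structures and harmonic frequencies are those of B3LYP-D3(BJ)/def2-SVP; lower means more negative or less positive, and a lower member is named only where the two differ by more than 1.0 kcal/mol; what is compared throughout is the reaction energy at B3LYP-D3(BJ)/def2-SVP in the gas phase; in the free energies the temperature is 298.15 K and each molecule is an ideal gas at 1 atm.

The propanoyl member has a reaction energy of -16.0 kcal/mol in electronic energy, the propyl member one of -22.7 kcal/mol: the propyl member is lower in reaction energy by 6.7 kcal/mol.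

In free energy the reaction energy of the propanoyl member is -17.7 kcal/mol and that of the propyl member -24.2 kcal/mol; the propyl member's reaction energy is the lower of the two, by 6.5 kcal/mol.

The difference, the propyl member's reaction energy less the propanoyl member's, is itself a reaction energy: that of a formal exchange, the propyl member's reaction run forwards and the propanoyl member's run backwards.

As the kind of energy changes, the propanoyl member's reaction energy shifts by -1.7 kcal/mol, the propyl member's by -1.5 kcal/mol; that takes the difference from -6.7 kcal/mol to -6.5 kcal/mol: a change of 0.2 kcal/mol.

In this class, where 368 pairs of 264 reactions are counted, this change of the kind of energy shifts a reaction energy by 1.4 kcal/mol and the difference within a pair by 0.4 kcal/mol, median sizes; in eight pairs out of ten the difference changes by at most 0.7 kcal/mol; 303 pairs can be ranked in electronic energy, and in free energy the ranking is unchanged in 290, reversed in none and lost, as too close, in 13; this pair was itself counted.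

In the case of one more pair from this class, estimate the difference in free energy by the one in electronic energy; eight times out of ten the two lie within 0.7 kcal/mol; of the 303 ranked pairs the ranking survives in 290; single reaction energies are shifted at least twice as much, 1.4 kcal/mol against 0.4 kcal/mol in the median; the 0.7 kcal/mol reflects how the differences scatter, not how accurate the harmonic treatment is.

This pair's own difference changes by 0.2 kcal/mol between the two settings, within the rule's 0.7 kcal/mol; and the propyl member keeps the lower reaction energy from electronic energy to free energy.

How often such an estimate holds was counted on some computed cases of the class; for further cases it may hold less often.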